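Start with what you can read straight off the drawing: `[CH:1]#[N+:8][S-:7].C[C:2](C)=[CH:5]C=O>>C[C:2]1(C)[CH:1]=[N:8][S:7][C@@H:5]1C=O`. What sits on the reacting atoms? C1 carries one hydrogen and is triply bonded to N8, and N8 is bonded to S7. The formal charges are plus on N8 and minus on S7. On the alkene, C2 carries two methyl groups, while C5 carries one hydrogen and the aldehyde group.

Now look at the right-hand side. Two bonds form, C1-C2 and S7-C5. The carbon end of the nitrile sulfide therefore bonds to the alkene carbon with the methyl groups, and the sulfur end bonds to the alkene carbon with the aldehyde group. C2-C5 drops to a single bond, and C1-N8 is drawn triple on the left and double on the right. The product is a five-membered ring.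

As drawn, from left to right, this step is a 1,3-dipolar cycloaddition of a nitrile sulfide to an alkene.

So how high is the barrier? And when you quote it, what do you count from, and with which method? Let us fix a convention. Barriers are counted from the separated molecules; unless something else is named they are given in electronic energy, in the gas phase, at ωB97M-V/def2-TZVP//B3LYP-D3(BJ)/def2-SVP. On that convention, the calculation gives this step a 9.2 kcal/mol barrier in electronic energy above the separated molecules at ωB97M-V/def2-TZVP//B3LYP-D3(BJ)/def2-SVP in the gas phase.

Now take the starting point. Two partners can meet in a complex, and that minimum is a zero of its own. Counted from there, the same saddle point has a 14.7 kcal/mol barrier in electronic energy above the complex of the two partners at ωB97M-V/def2-TZVP//B3LYP-D3(BJ)/def2-SVP in the gas phase. How far apart do the two zeros lie? Counted from the complex of the two partners the barrier in electronic energy at B3LYP-D3(BJ)/def2-SVP in the gas phase is 6.4 kcal/mol higher than counted from the separated molecules. Keep basis-set superposition in mind: with a double-zeta basis, partners that sit close use each other's basis functions, so the complex and the saddle point both come out a few kcal/mol too low relative to the separated molecules.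

Next, hold the structures still and change the method alone. What does each method give? Keeping the structures of the saddle point and of the minima on both sides as B3LYP-D3(BJ)/def2-SVP gave them, the barrier in electronic energy above the separated molecules in the gas phase is 4.2 kcal/mol at B3LYP-D3(BJ)/def2-SVP, 6.3 kcal/mol at B3LYP-D3(BJ)/def2-TZVP, 8.5 kcal/mol at M06-2X/6-31G(d) and 9.2 kcal/mol at ωB97M-V/def2-TZVP. Take two of those steps one at a time. Going from B3LYP-D3(BJ)/def2-SVP to B3LYP-D3(BJ)/def2-TZVP//B3LYP-D3(BJ)/def2-SVP, in electronic energy in the gas phase, raises the barrier, counted from the separated molecules, by 2.1 kcal/mol. Likewise, going from B3LYP-D3(BJ)/def2-SVP to M06-2X/6-31G(d)//B3LYP-D3(BJ)/def2-SVP, in electronic energy in the gas phase, raises the barrier, counted from the separated molecules, by 4.3 kcal/mol.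

Where does the step lead? It ends at the ring, and you can ask the same question of that end of the path. The step has a -32.1 kcal/mol reaction energy in electronic energy between the minima at the two ends of the path at B3LYP-D3(BJ)/def2-SVP in the gas phase. It also has a -42.2 kcal/mol reaction energy in electronic energy between the minima at the two ends of the path at ωB97M-V/def2-TZVP//B3LYP-D3(BJ)/def2-SVP in the gas phase.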